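A: Start from the reactant as drawn, `[CH2:7]=[CH:5][CH2:2][O:9][C:8](=[CH2:3])C(C)(C)C`. A tert-butyl group sits on C8, and C8 also carries the ether oxygen O9 and the terminal methylene C3. On the other side of O9 hangs an allyl chain, C2 then C5 then C7.
B: And the product is `[CH2:2]=[CH:5][CH2:7][CH2:3][C:8](=[O:9])C(C)(C)C`, a ketone with the tert-butyl group still on C8. Which bonds have to change?
A: C3-C7 forms and O9-C2 breaks. C8-O9 rises to a double bond, and so does C2-C5. C3-C8 drops to a single bond, as does C5-C7.
B: Six reacting atoms, then. What shape do they take at the saddle point?
A: A ring of six atoms, a chair.
B: How high is the barrier, and which number do we mean by that?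
A: A convention is needed before any value: what follows is electronic energy at ωB97M-V/def2-TZVP on geometries from B3LYP-D3(BJ)/def2-SVP in the gas phase wherever nothing else is named, with each barrier counted from the reactant at its lowest located minimum. For this chair the calculation finds a barrier in electronic energy above the reactant at its lowest located minimum at ωB97M-V/def2-TZVP//B3LYP-D3(BJ)/def2-SVP in the gas phase that comes to 34.2 kcal/mol.
B: What does zero-point energy do to it?
A: With it included we have a barrier in electronic energy with zero-point energy above the reactant at its lowest located minimum at ωB97M-V/def2-TZVP//B3LYP-D3(BJ)/def2-SVP in the gas phase that comes to 33.0 kcal/mol.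
B: And the enthalpy?
A: That step leads to a barrier in enthalpy above the reactant at its lowest located minimum at ωB97M-V/def2-TZVP//B3LYP-D3(BJ)/def2-SVP in the gas phase that comes to 32.5 kcal/mol.
B: Then free energy.
A: The harmonic treatment yields a barrier in free energy (harmonic, 1 atm) above the reactant at its lowest located minimum at ωB97M-V/def2-TZVP//B3LYP-D3(BJ)/def2-SVP in the gas phase that comes to 34.1 kcal/mol.
B: The standard state of a free energy for a dissolved species is a fixed reference concentration in place of a reference pressure. What comes out with that reference and the low modes treated after Grimme?
A: The result is a barrier in free energy (low modes after Grimme, 1 M) above the reactant at its lowest located minimum at ωB97M-V/def2-TZVP//B3LYP-D3(BJ)/def2-SVP in the gas phase that comes to 33.8 kcal/mol.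
B: Now keep the geometries and change the level.
A: Side by side, on the geometries optimised at B3LYP-D3(BJ)/def2-SVP, the saddle point's and those of the minima on both sides, the barrier in electronic energy above the reactant at its lowest located minimum in the gas phase comes to 28.7 kcal/mol at B3LYP-D3(BJ)/def2-SVP, 30.9 kcal/mol at B3LYP/6-31G(d), 26.8 kcal/mol at B3LYP-D3(BJ)/6-31G(d), 33.8 kcal/mol at ωB97X-D/def2-TZVP and 34.2 kcal/mol at ωB97M-V/def2-TZVP.
B: How does one of these stand against the level of the geometry?
A: As one case, in electronic energy in the gas phase, the change from B3LYP-D3(BJ)/def2-SVP to ωB97X-D/def2-TZVP//B3LYP-D3(BJ)/def2-SVP raises the barrier, counted from the reactant at its lowest located minimum, by 5.1 kcal/mol.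
B: Last, the medium. What does a continuum of acetonitrile do?
A: Going from the gas phase to the SMD (solvation model based on density) continuum model of acetonitrile at B3LYP-D3(BJ)/def2-SVP, in electronic energy, lowers the barrier, counted from the reactant at its lowest located minimum, by 1.3 kcal/mol.
B: And toluene?
A: Going from the gas phase to the SMD (solvation model based on density) continuum model of toluene at B3LYP-D3(BJ)/def2-SVP, in electronic energy, moves the barrier, counted from the reactant at its lowest located minimum, by 0.7 kcal/mol, which counts as about the same.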